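A: The step as drawn is `Clc1cccc(/[CH:2]=[CH:5]\[CH2:9][O:4][C:7]#[N:1])c1>>Clc1cccc([C@H:2]([N:1]=[C:7]=[O:4])[CH:5]=[CH2:9])c1`. C2 carries the chlorophenyl ring and is doubly bonded to C5, C9 is a methylene end that holds O4, and O4 carries the cyano group of C7 and N1.

B: Which bonds have to change?

A: N1-C2 forms and O4-C9 breaks. C9-C5 rises to a double bond and C5-C2 drops to a single bond, while C7-O4 rises to a double bond and N1-C7 drops from a triple to a double bond. The reacting atoms form a ring of six atoms at the transition state.

B: What is the class?

A: As drawn, from left to right, this step is a [3,3]-sigmatropic rearrangement of an allylic cyanate or thiocyanate to an isocyanate or isothiocyanate.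

B: What would one expect for the climb from the structures alone?

A: The forecaster reasoned that a strong forming nitrogen-carbon bond and a weak breaking oxygen-carbon bond would ease the shift. It reasoned that the aryl ring on C2 would stabilize partial positive character at that carbon.

B: And for the overall energy?

A: The forecaster thought the isocyanate would be the stabler arrangement because its carbon-oxygen double bond would be worth much more than the weak single bond from oxygen to the nitrile carbon. It judged that the lost aryl conjugation and the relief from the cis alkene would roughly offset.

B: Then let us have the energies.

A: For all that comes, the level is ωB97M-V/def2-TZVP//B3LYP-D3(BJ)/def2-SVP in the gas phase, the energies are given in electronic energy and a barrier is counted from the reactant at its lowest located minimum, unless something else is named.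

B: How high is the climb?

A: The calculation finds a 19.5 kcal/mol barrier above the reactant at its lowest located minimum, in electronic energy at ωB97M-V/def2-TZVP//B3LYP-D3(BJ)/def2-SVP in the gas phase.

B: The blind forecast of 23.0 kcal/mol for the barrier in electronic energy above the reactant at its lowest located minimum at ωB97M-V/def2-TZVP//B3LYP-D3(BJ)/def2-SVP in the gas phase turned out 3.5 kcal/mol too high. What do the vibrations do?

A: The climb comes out as an 18.1 kcal/mol barrier above the reactant at its lowest located minimum, in electronic energy with zero-point energy at ωB97M-V/def2-TZVP//B3LYP-D3(BJ)/def2-SVP in the gas phase.

B: And the enthalpy of activation?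

A: It is the heat taken up, at constant pressure, in passing from the reactant to the saddle point. Here we have a 17.8 kcal/mol barrier above the reactant at its lowest located minimum, in enthalpy at ωB97M-V/def2-TZVP//B3LYP-D3(BJ)/def2-SVP in the gas phase.

B: What about free energy?

A: That entry is a 19.0 kcal/mol barrier above the reactant at its lowest located minimum, in free energy (harmonic, 1 atm) at ωB97M-V/def2-TZVP//B3LYP-D3(BJ)/def2-SVP in the gas phase.

B: And the low modes?

A: Their treatment yields an 18.6 kcal/mol barrier above the reactant at its lowest located minimum, in free energy (low modes after Grimme, 1 atm) at ωB97M-V/def2-TZVP//B3LYP-D3(BJ)/def2-SVP in the gas phase.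

B: The standard state?

A: With that choice we arrive at an 18.6 kcal/mol barrier above the reactant at its lowest located minimum, in free energy (low modes after Grimme, 1 M) at ωB97M-V/def2-TZVP//B3LYP-D3(BJ)/def2-SVP in the gas phase.

B: Where else can the count start?

A: A second zero exists, and from it we have a 19.5 kcal/mol barrier above the minimum at the reactant end of the path, in electronic energy at ωB97M-V/def2-TZVP//B3LYP-D3(BJ)/def2-SVP in the gas phase.

B: Where does the step lead?

A: The reaction has a -25.1 kcal/mol reaction energy between the reactant and the product, each at its lowest located minimum, in electronic energy at ωB97M-V/def2-TZVP//B3LYP-D3(BJ)/def2-SVP in the gas phase.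

B: The blind forecast of -21.0 kcal/mol for the reaction energy in electronic energy between the reactant and the product, each at its lowest located minimum at ωB97M-V/def2-TZVP//B3LYP-D3(BJ)/def2-SVP in the gas phase turned out 4.1 kcal/mol too high.

A: The path has a -25.0 kcal/mol reaction energy between the minima at the two ends of the path, in electronic energy at ωB97M-V/def2-TZVP//B3LYP-D3(BJ)/def2-SVP in the gas phase.

B: The geometry method has a -27.6 kcal/mol reaction energy between the minima at the two ends of the path, in electronic energy at B3LYP-D3(BJ)/def2-SVP in the gas phase.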